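What changes in `C/[N+:6]([CH2-:2])=[CH:4]/C#N.FC(F)(F)[CH:9]=[CH2:5]>>C[N:6]1[CH2:2][C@@H:9](C(F)(F)F)[CH2:5][C@H:4]1C#N`, and is its barrier one number or several?

Start with the bonds. C4-C5 has to form, C2-C9 has to form, and C5-C9 drops to a single bond. That makes two new bonds, and no bond breaks.

Now look at where those atoms sit. The ylide `C/[N+:6]([CH2-:2])=[CH:4]/C#N` holds a chain of three atoms: C2, N6 and C4. C2 is a methylene end with a formal negative charge. N6 bears the formal positive charge and a methyl group, and as drawn it is joined to C2 by a single bond and to C4 by a double bond. C4 carries one hydrogen and the cyano group. The alkene `FC(F)(F)[CH:9]=[CH2:5]` has two carbons to offer: C9 bears the trifluoromethyl group and one hydrogen, and C5 is the methylene end.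

The product `C[N:6]1[CH2:2][C@@H:9](C(F)(F)F)[CH2:5][C@H:4]1C#N` tells you how the ends pair up. C5, the methylene of the alkene, is joined to C4, the carbon with the cyano group. C9, the carbon with the trifluoromethyl group, is joined to C2. So each end of the three-atom chain takes one carbon of the alkene, and a ring closes. Count around it: N6, C2, C9, C5, C4, five atoms, with one nitrogen among them. N6 keeps its methyl group, has three single bonds to carbon and carries no formal charge. The cyano group stays on C4 and the trifluoromethyl group stays on C9, and each of these two carbons is a stereocentre in the product as drawn.

Both new bonds form in the same step, and its saddle point has the exo shape. So to your other question: how high is that saddle point?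

Energies are electronic, at B3LYP-D3(BJ)/def2-SVP; the barrier is counted from the complex of the two partners; each number in a solvent rests on single points at the gas-phase geometries and is set against the gas phase; 0.5 kcal/mol or less counts as about the same. For this step the calculation finds a barrier of 4.0 kcal/mol in the gas phase. Acetonitrile lowers the barrier by 0.9 kcal/mol in the conductor-like model and lowers it by 0.8 kcal/mol in SMD. Toluene lowers the barrier by 0.4 kcal/mol in the conductor-like model and lowers it by 0.1 kcal/mol in SMD: both count as about the same as in the gas phase. Acetonitrile and toluene leave the barrier about where the other does, 0.5 kcal/mol apart, both in the conductor-like model. By charge is meant the IAO charge. The labelled atoms are C2, N6 and C4 of the ylide and C5 and C9 of the alkene, and at them C4-C5 forms, C2-C9 forms and C5-C9 drops to a single bond. Signs aside, the labelled atoms bear 0.12 e less charge at the transition state than at the reactant end of the path. Take 100 steps computed alike whose labelled atoms bear over 0.10 e less charge, signs aside, at the transition state: acetonitrile in the conductor-like model lowers the barrier in 31 of them, leaves it about the same in 36 and raises it in 33; this step is among the 31 with the lower barrier; in SMD acetonitrile lowers this step's barrier.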